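`C[SiH2:8][CH2:4]/[CH:9]=[CH:2]/c1ccc(F)cc1>>C[SiH2:8][C@H:2](c1ccc(F)cc1)[CH:9]=[CH2:4]`

`CC/[CH:2]=[CH:9]/[CH2:4][SiH2:8]C>>CC[C@@H:2]([CH:9]=[CH2:4])[SiH2:8]C`

The two reactions drawn here belong to one class: read from left to right, each is a 1,3-silyl shift of an allylsilane.

One group differs between the two structures: the substituent on C2 is a 4-fluorophenyl ring in the 4-fluorophenyl member and an ethyl chain in the ethyl member. Everything else in the drawings is shared. Each reactant is a silane whose silicon, Si8, carries a methyl group and two hydrogens and is tied to the methylene carbon C4. C4 is joined to C9, and C9 is double-bonded to C2. That puts the silyl group at one end of a three-carbon allyl unit and the varied group at the other end. In both members Si8-C2 forms and Si8-C4 breaks. Along the carbon chain, C4-C9 rises to a double bond and C9-C2 drops to a single bond. Worth keeping straight: the varied group stands directly on C2, the atom that gains the bond to silicon, and it stays on that atom. Each product is a silane with Si8 now attached to C2. C2 carries one hydrogen, the varied group, Si8 and C9, and is drawn as a stereocentre. C9 and C4 make up a terminal vinyl group.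

For either member a barrier is the height above the reactant at its lowest located minimum; the geometries come from B3LYP-D3(BJ)/def2-SVP for both kinds of energy, the harmonic frequencies from the same level; the level B3LYP-D3(BJ)/def2-SVP and the gas phase hold for every barrier here; which barrier is the lower is said only for gaps over 1.0 kcal/mol; a zero-point-corrected energy holds the electronic energy and the zero-point energy of the harmonic vibrations.

The 4-fluorophenyl member's barrier stands at 47.9 kcal/mol and the ethyl member's at 50.3 kcal/mol in electronic energy; between the two lies a gap of 2.4 kcal/mol, the 4-fluorophenyl member being the lower.

In the zero-point-corrected energy the calculation gives 46.7 kcal/mol for the 4-fluorophenyl member and 49.2 kcal/mol for the ethyl member, a gap of 2.5 kcal/mol with the 4-fluorophenyl member as the lower.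

With the change of the kind of energy the 4-fluorophenyl member's barrier moves by -1.2 kcal/mol and the ethyl member's by -1.1 kcal/mol; the gap between the two, counted as the ethyl member's barrier less the 4-fluorophenyl member's, changes from +2.4 kcal/mol to +2.5 kcal/mol, by 0.1 kcal/mol.

Over 245 counted pairs, made of 186 reactions of this class, a single barrier moves by a median of 1.0 kcal/mol, the gap of a pair by a median of 0.1 kcal/mol, signs left aside; eight of ten gaps keep within 0.2 kcal/mol; where the gap is called in electronic energy, in 158 pairs, the order holds in the zero-point-corrected energy in 152, turns in none and is too close to call in 6; this pair is one of those counted.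

For a further pair of this class, the estimate of the gap in the zero-point-corrected energy is the gap in electronic energy, to within 0.2 kcal/mol in eight cases of ten; the barriers themselves move at least twice as far: 1.0 kcal/mol in the median against 0.1 kcal/mol; none of these numbers says how accurate the harmonic treatment is.

The gap of this pair moves by 0.1 kcal/mol, which lies within the 0.2 kcal/mol of eight in ten; the 4-fluorophenyl member has the lower barrier in electronic energy and in the zero-point-corrected energy alike: the order holds.

How often such an estimate holds was counted on some computed cases of the class; for further cases it may hold less often.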